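`CC(C)O[C@@H:7]1[C:6](C)=[CH:4][S:2]1>>CC(C)O/[CH:7]=[C:6](\C)[CH:4]=[S:2]`

`C[C:6]1=[CH:4][S:2][C@H:7]1c1ccc([N+](=O)[O-])cc1>>C/[C:6]([CH:4]=[S:2])=[CH:7]\c1ccc([N+](=O)[O-])cc1`

The pair shown is made of two reactions of a single class: each time, from left to right as drawn, a four-electron ring opening of a 2H-thiete.

The two reactions differ in one group, the substituent on C7: the isopropoxy member carries an isopropoxy group there, bound through its oxygen, and the 4-nitrophenyl member carries a 4-nitrophenyl group, bound through a ring carbon. The left-hand side of each reaction is one molecule built on a four-membered ring of one sulfur atom and three carbon atoms. The right-hand side is one open-chain molecule with no such ring, and its chain ends in a sulfur atom. The same bonds change in both reactions. S2-C7 breaks. S2-C4 rises to a double bond. C6-C7 rises to a double bond. C4-C6 drops to a single bond. The right-hand side therefore has S2 joined to C4 alone, and C7 stands at the opposite end of the chain from S2. On both sides the changed group sits directly on C7, an atom whose bonds change. In the 4-nitrophenyl member, the nitro group stands further off, at the para position of the benzene ring relative to the carbon bound to C7.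

Both reaction energies are defined alike: the difference between the reactant and the product, each at its lowest located minimum, with the left-hand side subtracted; what is compared throughout is the reaction energy at B3LYP-D3(BJ)/def2-SVP in the gas phase; a difference of 1.0 kcal/mol or less is too close to call; above that, the lower reaction energy is the more negative or less positive one; neither kind of energy has structures of its own: structures and harmonic frequencies are those of B3LYP-D3(BJ)/def2-SVP; in the free energies the temperature is 298.15 K and each molecule is an ideal gas at 1 atm.

The reaction energies in electronic energy are -15.8 kcal/mol (the isopropoxy member) and -9.5 kcal/mol (the 4-nitrophenyl member); the two differ by 6.3 kcal/mol, with the isopropoxy member the lower.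

Taken in free energy, the reaction energy is -16.5 kcal/mol in the isopropoxy member's case and -9.6 kcal/mol in the 4-nitrophenyl member's; the isopropoxy member's reaction energy is the lower of the two, by 6.9 kcal/mol.

Run the 4-nitrophenyl member's reaction forwards and the isopropoxy member's backwards, on paper: the energy of that exchange is the 4-nitrophenyl member's reaction energy less the isopropoxy member's.

From electronic energy to free energy, -0.7 kcal/mol is the shift of the isopropoxy member's reaction energy and -0.1 kcal/mol that of the 4-nitrophenyl member's; that takes the difference from +6.3 kcal/mol to +6.9 kcal/mol: a change of 0.6 kcal/mol.

The count for this class covers 87 pairs built from 82 reactions: by size, reaction energies shift by 0.7 kcal/mol in the median and differences change by 0.3 kcal/mol; eight in ten differences change by no more than 0.7 kcal/mol; for the 64 pairs that can be ranked in electronic energy, the ranking in free energy is the same in 63, reversed in none and too close to call in 1; the pairs counted for the class include this pair.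

For one more pair from the class, carry the difference in electronic energy over unchanged; eight times out of ten the difference in free energy lies within 0.7 kcal/mol of that; the lower member stays the lower in 63 of 64 pairs that can be ranked; for a single reaction energy the median shift is 0.7 kcal/mol: at least twice a difference's 0.3 kcal/mol; whether the harmonic treatment is right in itself, these counts do not say.

The rule, applied to this pair, misses by 0.6 kcal/mol, within the 0.7 kcal/mol allowed; the ranking is the same both times: the isopropoxy member lies lower in electronic energy and in free energy.

How often such an estimate holds was counted on some computed cases of the class; for further cases it may hold less often.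

With the geometries unchanged, a better level, ωB97M-V/def2-TZVP, gives electronic reaction energies of -9.6 kcal/mol for the isopropoxy member and -2.1 kcal/mol for the 4-nitrophenyl member.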